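`C[c:7]1[cH:6][c:5](O)[n:9][nH:2]1`

I start with the bonds. C7-N9 forms. That is the one new bond in the drawing, and no bond is cut outright. The reactant is `C[c:7]1[cH:6][c:5](O)[n:9][nH:2]1`, a ring of five atoms: C7, C6, C5, N9, N2. C7 bears the methyl group, C5 bears the hydroxyl group, N2 bears a hydrogen. The product is `C[C:7]12[N:9]([C:5](O)=[CH:6]1)[NH:2]2`. There C7 is joined to both nitrogens, and the two nitrogens are still joined to each other, so the product holds a ring of three atoms, C7, N9 and N2, fused to a ring of four atoms, C7, C6, C5 and N9.

Next, the bonds that are redrawn. In the product C5-C6 rises to a double bond. C5-N9 drops to a single bond. C7-C6 drops to a single bond. I commit to that map and move on.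

What does the saddle point look like? The reacting atoms C7 and N9 form a ring of three atoms there with the bridging nitrogen. Its geometry, and those of the minima on both sides, were optimised at B3LYP-D3(BJ)/def2-SVP. Every other level is a single point on those geometries.

Now I need energies, and a convention comes with them: energies are given in electronic energy at B3LYP-D3(BJ)/def2-SVP in the gas phase, unless something else is named, and a barrier is counted from the minimum at the reactant end of the path.

How high is the climb from the reactant? The calculation gives a barrier of 100.4 kcal/mol in electronic energy above the minimum at the reactant end of the path at B3LYP-D3(BJ)/def2-SVP in the gas phase. And where does the product minimum lie? The calculation gives a reaction energy of 80.3 kcal/mol in electronic energy between the minima at the two ends of the path at B3LYP-D3(BJ)/def2-SVP in the gas phase.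

How much does the number move when the level changes? I take the levels one functional after another.

I begin with the same functional and basis set, minus the dispersion term. For the barrier the calculation gives a barrier of 100.1 kcal/mol in electronic energy above the minimum at the reactant end of the path at B3LYP/def2-SVP//B3LYP-D3(BJ)/def2-SVP in the gas phase. As for the shift, going from B3LYP-D3(BJ)/def2-SVP to B3LYP/def2-SVP//B3LYP-D3(BJ)/def2-SVP, in electronic energy in the gas phase, moves the barrier, counted from the minimum at the reactant end of the path, by 0.3 kcal/mol, which counts as about the same. For the product end I find a reaction energy of 79.8 kcal/mol in electronic energy between the minima at the two ends of the path at B3LYP/def2-SVP//B3LYP-D3(BJ)/def2-SVP in the gas phase.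

Next functional, next basis set. Here the calculation gives a barrier of 97.5 kcal/mol in electronic energy above the minimum at the reactant end of the path at M06-2X/def2-TZVP//B3LYP-D3(BJ)/def2-SVP in the gas phase. Against the geometry's own level, going from B3LYP-D3(BJ)/def2-SVP to M06-2X/def2-TZVP//B3LYP-D3(BJ)/def2-SVP, in electronic energy in the gas phase, lowers the barrier, counted from the minimum at the reactant end of the path, by 2.9 kcal/mol. The product end comes with a reaction energy of 74.1 kcal/mol in electronic energy between the minima at the two ends of the path at M06-2X/def2-TZVP//B3LYP-D3(BJ)/def2-SVP in the gas phase.

One functional remains. The calculation gives a barrier of 95.3 kcal/mol in electronic energy above the minimum at the reactant end of the path at ωB97M-V/def2-TZVP//B3LYP-D3(BJ)/def2-SVP in the gas phase. The product end comes with a reaction energy of 73.9 kcal/mol in electronic energy between the minima at the two ends of the path at ωB97M-V/def2-TZVP//B3LYP-D3(BJ)/def2-SVP in the gas phase. As for the shift, going from B3LYP-D3(BJ)/def2-SVP to ωB97M-V/def2-TZVP//B3LYP-D3(BJ)/def2-SVP, in electronic energy in the gas phase, lowers the barrier, counted from the minimum at the reactant end of the path, by 5.1 kcal/mol.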